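`C/[C:5](C1CC1)=[S+:9]\[O-:4].N#C[C:6]#[C:2]C#N`

Study notes, straight from the drawing. C5 carries a methyl group and a cyclopropyl group and stands double-bonded to S9; S9 in turn carries O4, with a formal plus on S9 and a formal minus on O4. In the partner, C6 and C2 share a triple bond, and each of them carries one cyano group. Written out, the step is `C/[C:5](C1CC1)=[S+:9]\[O-:4].N#C[C:6]#[C:2]C#N>>C[C@:5]1(C2CC2)[S:9][O:4][C:2](C#N)=[C:6]1C#N`.

Start with the alkyne: the labels C6 and C2 tell me which of its two carbons goes where. The other partner offers a three-atom unit with C5 at one end, S9 in the middle and O4 at the other end. On the product side C5 is bonded to C6 and O4 to C2, so two bonds form, one at each end of that unit. The product as drawn holds a five-membered ring, running C5, S9, O4, C2, C6 and back to C5.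

Now count neighbours. C5 starts with three and ends with four: the methyl group, the cyclopropyl group, S9 and C6. All four are different, so C5 is a stereocentre in the product, drawn with one configuration. S9 ends with two single bonds, to C5 and O4, and the formal charges of the reactant are gone from the drawing. S9-O4 is drawn as a single bond on both sides of the arrow. C2 and C6 keep their cyano groups and are joined by a double bond in the ring. The three-membered ring of the cyclopropyl group and both cyano triple bonds are drawn intact on the product side.

At the saddle point the reacting atoms form a ring of five atoms. How high is the climb to that saddle point?

Energies are electronic, at B3LYP-D3(BJ)/def2-SVP; the barrier is counted from the complex of the two partners; each number in a solvent rests on single points at the gas-phase geometries and is set against the gas phase; 0.5 kcal/mol or less counts as about the same. The calculation gives a barrier of 15.1 kcal/mol in the gas phase for this step. Acetonitrile lowers the barrier by 3.1 kcal/mol in the conductor-like model and lowers it by 3.3 kcal/mol in SMD. Toluene lowers the barrier by 1.6 kcal/mol in the conductor-like model and lowers it by 1.4 kcal/mol in SMD. Of the two solvents in the conductor-like model, acetonitrile gives the lower barrier, by 1.5 kcal/mol. By charge is meant the IAO charge. The labelled atoms are C5, S9 and O4 of the three-atom unit and C6 and C2 of the alkyne, and at them C5-C6 and O4-C2 form, C5-S9 drops to a single bond and C6-C2 drops to a double bond. At the transition state the labelled atoms bear 0.36 e less charge, signs aside, than at the reactant end of the path. In every 100 steps computed alike whose labelled atoms bear over 0.10 e less charge, signs aside, at the transition state, acetonitrile in the conductor-like model lowers the barrier in 31, raises it in 33 and leaves it about the same in 36: this step belongs to the 31 with the lower barrier; in SMD acetonitrile lowers this step's barrier.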